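The bromo member is `O=C1CC[N+:4](=[CH2:3])[N-:7]1.C[C:2]#[C:1]Br>>C[C:2]1=[C:1](Br)[N:7]2C(=O)CC[N:4]2[CH2:3]1`, and the ethyl member is `O=C1CC[N+:4](=[CH2:3])[N-:7]1.CC[C:1]#[C:2]C>>CC[C:1]1=[C:2](C)[CH2:3][N:4]2CCC(=O)[N:7]21`.

The pair shown is made of two reactions of a single class: each time, from left to right as drawn, a 1,3-dipolar cycloaddition of an azomethine imine to an alkyne.

One thing separates the two drawings: the group on C1 is a bromine atom in the bromo member and an ethyl group in the ethyl member. The left-hand side of each reaction has two molecules. One is common to both members, `[CH2:3]=[N+:4]1CCC(=O)[N-:7]1`: a ring of five atoms with a carbonyl carbon bonded to N7, a negative formal charge on N7, a positive one on N4, and the methylene carbon C3 double-bonded to N4 outside the ring. The other is an alkyne with the triple bond C2-C1 and a methyl group on C2. The right-hand side has one molecule: `C[C:2]1=[C:1](Br)[N:7]2C(=O)CC[N:4]2[CH2:3]1` in the bromo member, `CC[C:1]1=[C:2](C)[CH2:3][N:4]2CCC(=O)[N:7]12` in the ethyl member. Two bonds are new there, C3-C2 and N7-C1. They close a new ring of five atoms, C1, C2, C3, N4 and N7, fused to the old ring at N4-N7. C3-N4 drops to a single bond. C2-C1 is a double bond in the new ring. The formal charges on N4 and N7 are gone. No bonded pair of atoms comes apart. The changed group sits directly on C1, an atom whose bonds change, on both sides: on an alkyne carbon on the left, on a ring carbon bonded to N7 on the right.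

Either member's reaction energy is a difference between the separate, relaxed molecules of the two sides: right-hand side less left-hand side; a difference of 1.0 kcal/mol or less is too close to call; above that, the lower reaction energy is the more negative or less positive one; the level B3LYP-D3(BJ)/def2-SVP and electronic energy are common to the four reaction energies; the four numbers rest on the structures optimised in the gas phase.

In the gas phase the reaction energy of the bromo member is -60.7 kcal/mol and that of the ethyl member -60.8 kcal/mol: a difference of 0.1 kcal/mol, too close to call.

In a conductor-like polarizable continuum model of acetonitrile the bromo member shows a reaction energy of -53.3 kcal/mol, the ethyl member one of -51.9 kcal/mol; the two differ by 1.4 kcal/mol, with the bromo member the lower.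

Subtracting the bromo member's reaction energy from the ethyl member's gives the energy of a formal exchange: the ethyl member's reaction forwards, the bromo member's backwards.

The bromo member's reaction energy shifts by +7.4 kcal/mol between the gas phase and the conductor-like model of acetonitrile; the ethyl member's shifts by +8.9 kcal/mol; the difference reads -0.1 kcal/mol in the gas phase and +1.4 kcal/mol in the conductor-like model of acetonitrile and so changes by 1.5 kcal/mol.

Within the class (263 counted pairs from 257 reactions), signs aside, the median is 5.7 kcal/mol for a reaction energy's shift and 0.6 kcal/mol for a difference's change, and 1.3 kcal/mol bounds the change in eight pairs out of ten; a lower member is named in the gas phase in 197 pairs; in the conductor-like model of acetonitrile that member stays lower in 179, gives way in none, and the call is too close in 18; the pairs counted for the class include this pair.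

On a further pair from this class, the difference in the gas phase is kept as the estimate in the conductor-like model of acetonitrile, with 1.3 kcal/mol either way covering eight cases out of ten; in 179 of the 197 ranked pairs the lower member stays the same; for a single reaction energy the median shift is 5.7 kcal/mol: at least twice a difference's 0.6 kcal/mol; agreement between the two settings is counted; the accuracy of the continuum model is a separate matter.

The rule, applied to this pair, misses by 1.5 kcal/mol, outside the 1.3 kcal/mol allowed; and a ranking is possible in the conductor-like model of acetonitrile (the bromo member lower) but not in the gas phase.

How often such an estimate holds was counted on some computed cases of the class; for further cases it may hold less often.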